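The forecaster could see two drawn structures, the list of bonds that change, and the method that was going to be used. It could see no energy, no distance and no geometry of the saddle point. What the drawings show is plain enough. The starting material is `CC(=O)N/C=C(/C)N`, written with labels as `C[C:4](=O)[NH:8]/[CH:9]=[C:3](/C)N`. An acetyl group hangs on the nitrogen N8 through its carbonyl carbon C4. N8 is bonded to C9, and C9 is doubly bonded to C3, a carbon that carries a methyl group and a free amino group. In the product, `[H]/[N:8]=[CH:9]\[C:3](C)(N)[C:4](C)=O`, the acetyl group has moved. The bond N8-C4 breaks, and the bond C4-C3 forms. The bond N8-C9 rises to a double bond, and the bond C3-C9 drops to a single bond. C3 ends up with four substituents other than hydrogen, and N8 keeps its hydrogen as part of an imine. The four reacting atoms N8, C9, C3 and C4 have to close a ring of four atoms at the transition state.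

From this the forecaster reasoned toward a barrier. It reasoned that a shift through such a small ring should be costly, but that this substrate should have help. In the forecaster's view the amino group on C3 would make that carbon a strong nucleophile toward C4, but this was a mistake, since that group makes the far alkene carbon, C9, nucleophilic rather than its own. On that mistaken premise the forecaster pictured positive charge spreading over the amino nitrogen and N8, and it pictured the migrating acetyl group taking negative charge onto its oxygen. The forecaster concluded that the step would run as an internal acyl transfer, and that this should put the barrier below that of an unassisted shift of the same kind.

On the geometry, the forecaster expected the new bond to C3 to be only partly made at the saddle point. It thought the old bond to nitrogen would be stretched by then, since it assumed that an amide bond of this sort should loosen once the carbonyl carbon turns tetrahedral. The forecaster judged that the product would offer no strong gain in energy over the starting material, so it expected a transition state midway along the path.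

Now to the optimised saddle point, beginning with the two distances in the ring. For the bond being made, the optimised structure has C4-C3 at 2.25 Å at the transition state, to be set beside C4-C3 at 1.55 Å at the product end of the path. The blind forecast of 2.15 Å for C4-C3 at the transition state was 0.10 Å too short, which counts as a hit. For the bond being given up, the starting value is N8-C4 at 1.38 Å at the reactant end of the path, and the saddle point shows N8-C4 at 2.32 Å at the transition state. On that distance: the forecast of 1.85 Å for N8-C4 was 0.47 Å too short.

Distances are one way of asking how far each bond has come, and bond orders are another. A word on definitions comes with them: the charges are IAO charges and the bond orders are of Wiberg's kind, in the IAO basis, at B3LYP-D3(BJ)/def2-SVP. In the calculation, N8-C4 has made 83% of its change in bond order at the transition state, while C4-C3 has made 19% of its change in bond order. The motion across the saddle point belongs to a single imaginary frequency of 275i cm-1, and in it N8-C4 makes up 79% of the stretching of the two forming and breaking bonds in the imaginary mode. The nitrogen that is letting go carries -0.33 e on N8 at the reactant end of the path and -0.61 e on N8 at the transition state. The forecaster's guess that positive charge would spread onto N8 does not hold. The acetyl carbon on the move carries 0.43 e on C4 at the reactant end of the path and 0.35 e on C4 at the transition state. Averaging the two bonds, on average the two forming and breaking bonds stand at 51% of their change in bond order. As to where the saddle point sits on the path, the blind forecast that the transition state would be central holds: this is a central transition state.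

That leaves the energies, and a convention is needed for them: energies are given in electronic energy at M06-2X/def2-TZVP//B3LYP-D3(BJ)/def2-SVP in the gas phase, unless something else is named, and a barrier is counted from the minimum at the reactant end of the path. Between the two ends, the calculation finds a reaction energy in electronic energy between the minima at the two ends of the path at M06-2X/def2-TZVP//B3LYP-D3(BJ)/def2-SVP in the gas phase that comes to 19.6 kcal/mol. The climb to the four-atom ring comes out as a barrier of 70.9 kcal/mol in electronic energy above the minimum at the reactant end of the path at M06-2X/def2-TZVP//B3LYP-D3(BJ)/def2-SVP in the gas phase. The blind forecast of 33.0 kcal/mol for the barrier in electronic energy above the minimum at the reactant end of the path at M06-2X/def2-TZVP//B3LYP-D3(BJ)/def2-SVP in the gas phase was 37.9 kcal/mol too low.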